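Here is the step as drawn: `C/[N:1]=[CH:8]/[C:2](C(F)F)=[N+:3]=[N-:7]>>C[n:1]1[cH:8][c:2](C(F)F)[n:3][n:7]1`. The step drawn here, read from left to right, is a ring closure of an alpha-diazoimine to a 1,2,3-triazole. Start with the groups. N1 is the imine nitrogen and carries a methyl group. C8, the imine carbon, carries one hydrogen and is bonded to C2. C2 is the diazo carbon and carries a difluoromethyl group. N3 is the inner diazo nitrogen, with the formal positive charge, and N7 is the terminal one, with the formal negative charge. In the step, N1-N7 forms and closes a five-membered ring of N1, C8, C2, N3 and N7. N1-C8 and C2-N3 each drop to a single bond, and C8-C2 gains double-bond character. N1 now bears the methyl group and two ring bonds, to C8 and N7, and the formal charges on N3 and N7 are gone. Both barriers count from the minimum at the reactant end of the path, at B3LYP-D3(BJ)/def2-SVP in the gas phase, with geometries and harmonic frequencies of that level; in this class one molecule passes through the saddle point. A barrier with zero-point energy is the electronic barrier plus the change in the energy that vibrations retain at absolute zero. This step's barrier: 6.3 kcal/mol in electronic energy, 6.1 kcal/mol with zero-point energy; the correction is -0.2 kcal/mol. 38 steps counted for the class: a median correction of -0.2 kcal/mol, four in five between -0.3 kcal/mol and -0.1 kcal/mol; this step's correction lies inside that range. On a further step of the class take 0.2 kcal/mol off the electronic barrier and keep a margin of 0.1 kcal/mol: that held in at least four of five counted steps. On this step the rule predicts 6.1 kcal/mol, the calculation finds 6.1 kcal/mol, 0.0 kcal/mol away, inside the margin.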